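`COC(=O)[c:1]1[n:9][n:4][n:6](-c2cccc(OC)c2)[n:2]1`

C1 carries the ester group, and N6 carries the methoxyphenyl ring. N2 lies between C1 and N6 on one side of the ring, while N9 and N4 lie between them on the other. These three nitrogens carry no substituent. The ring as drawn has five atoms. The reaction as drawn is `COC(=O)[c:1]1[n:9][n:4][n:6](-c2cccc(OC)c2)[n:2]1>>COC(=O)[C:1]#[N+:2][N-:6]c1cccc(OC)c1.[N:9]#[N:4]`. As drawn, from left to right, this step is a loss of dinitrogen from a 2,5-disubstituted tetrazole to a nitrile imine.

Two bonds break, C1-N9 and N6-N4. N9 and N4 leave as dinitrogen, while C1, N2 and N6 stay joined in the nitrile imine. That product is drawn with a triple bond between C1 and N2, a positive charge on N2 and a negative charge on N6.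

From the structures alone, a forecaster expected the whole change to pass through a single transition state in one stage. The forecaster reasoned that N6-N4 would break first, since the aryl ring on N6 could accept charge as that nitrogen became the anionic end of the dipole. It expected C1-N9 to lag until the triple bond of dinitrogen was already forming. The forecaster argued that the step would cost energy overall, so the transition state should sit late. It reasoned that such tetrazoles would need strong heating, and it guessed a figure for the barrier on that ground.

Now to the path itself, from the reactant end onward. The level is B3LYP-D3(BJ)/def2-SVP in the gas phase and the energies are given in electronic energy, unless something else is named; a barrier is counted from the minimum at the reactant end of the path. The bond orders are of Wiberg's kind, in the IAO basis.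

Watch C1-N9 and N6-N4 along the climb. At 24% of the stretch of the path in which the bonds change the electronic energy at B3LYP-D3(BJ)/def2-SVP in the gas phase is 23.7 kcal/mol above the minimum at the reactant end of the path, with C1-N9 at 1.38 Å (bond order 1.16), N6-N4 at 1.88 Å (0.63).

Do these two bonds change together or one after the other? The blind forecast that N6-N4 would change before C1-N9 along the path holds: along the path C1-N9 lags behind N6-N4. N6-N4 reaches half of its change at 25% of the stretch of the path in which the bonds change, and C1-N9 reaches half of its change at 65% of that stretch.

What shape does the energy profile take along this path? The blind forecast that the path would run in one stage does not hold: the path runs in two stages through a single transition state, with no minimum between them.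

Where does the transition state lie? The transition state lies at 71% of the stretch of the path in which the bonds change. The blind forecast that the transition state would be late holds: judged by how far the bond changes have come at the transition state, 73% on average (under 40% early, over 60% late), the transition state is late; the per cent of the stretch says where it lies on the way, which is another measure.

How high does the transition state stand? The calculation yields a 45.1 kcal/mol barrier in electronic energy above the minimum at the reactant end of the path at ωB97M-V/def2-TZVP//B3LYP-D3(BJ)/def2-SVP in the gas phase. Beside it stands a 36.1 kcal/mol barrier in electronic energy above the minimum at the reactant end of the path at B3LYP-D3(BJ)/def2-SVP in the gas phase. The blind forecast of 38.0 kcal/mol for the barrier in electronic energy above the minimum at the reactant end of the path at B3LYP-D3(BJ)/def2-SVP in the gas phase lies 1.9 kcal/mol over the calculated value and counts as a hit.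

Look again at C1-N9 and N6-N4. At 100% of the stretch of the path in which the bonds change the electronic energy at B3LYP-D3(BJ)/def2-SVP in the gas phase is 26.1 kcal/mol above the minimum at the reactant end of the path, with C1-N9 at 2.37 Å (bond order 0.08), N6-N4 at 2.55 Å (0.06).

At 100% of that stretch the path is not yet at its end: the energy there lies 10.9 kcal/mol above the minimum at the product end of the path. The calculation finds a reaction energy of 15.2 kcal/mol in electronic energy between the minima at the two ends of the path at B3LYP-D3(BJ)/def2-SVP in the gas phase.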